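`COC(=O)C[C:7]1=[C:9](OC)[C@H:8]2CC[C@@H:6]1[C:5]2=[O:3]`

Note to self: read this one from the drawing. In the reactant the ketone carbon C5, double-bonded to O3, is a one-atom bridge between C6 and C8, and each of those two ring-junction carbons carries one hydrogen. C6 is bonded to C7, which holds the side chain: a methylene leading to the methyl ester group. C8 is bonded to C9, which holds the methoxy group. C7 and C9 are joined by the ring's double bond, and an unlabelled chain of two methylenes links C6 and C8 on the other side.

The step as drawn: `COC(=O)C[C:7]1=[C:9](OC)[C@H:8]2CC[C@@H:6]1[C:5]2=[O:3]>>COC(=O)C[C:7]1=[CH:6]CC[CH:8]=[C:9]1OC.[C-:5]#[O+:3]`. As drawn, from left to right, this step is a cheletropic loss of carbon monoxide from a cyclic ketone to a diene.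

Reading the two sides against each other: C8-C5 breaks and C6-C5 breaks, two bonds in all, and C5 leaves with O3 as `[C-]#[O+]`. C8-C9 rises to a double bond, C7-C6 rises to a double bond, C5-O3 rises to a triple bond, and C9-C7 drops to a single bond. What stays behind is a six-membered ring, `COC(=O)C[C:7]1=[CH:6]CC[CH:8]=[C:9]1OC`, with the methoxy group on C9 and the ester side chain on C7, the two inner carbons of the diene.

How high is the saddle point between these two sides? How far does that number differ from one level to another? The saddle point and the minima on both sides were optimised at B3LYP-D3(BJ)/def2-SVP, and ωB97M-V/def2-TZVP and ωB97X-D/def2-SVP are single points on those geometries. One convention for these notes: what follows is electronic energy at B3LYP-D3(BJ)/def2-SVP in the gas phase, with each barrier counted from the reactant at its lowest located minimum, wherever nothing else is named.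

Shifts come ahead of the barriers. In electronic energy in the gas phase, the change from B3LYP-D3(BJ)/def2-SVP to ωB97M-V/def2-TZVP//B3LYP-D3(BJ)/def2-SVP raises the barrier, counted from the reactant at its lowest located minimum, by 4.2 kcal/mol. For the remaining level, in electronic energy in the gas phase, the change from B3LYP-D3(BJ)/def2-SVP to ωB97X-D/def2-SVP//B3LYP-D3(BJ)/def2-SVP raises the barrier, counted from the reactant at its lowest located minimum, by 8.8 kcal/mol. Now the barriers themselves: the barrier in electronic energy above the reactant at its lowest located minimum in the gas phase, always with the saddle point and the minima on both sides as optimised at B3LYP-D3(BJ)/def2-SVP, comes to 33.4 kcal/mol at B3LYP-D3(BJ)/def2-SVP, 37.6 kcal/mol at ωB97M-V/def2-TZVP and 42.2 kcal/mol at ωB97X-D/def2-SVP.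

Next, the reaction energies, with the geometry's own level in front. The step has a reaction energy that comes to 9.0 kcal/mol in electronic energy between the separate, relaxed molecules of the two sides at B3LYP-D3(BJ)/def2-SVP in the gas phase. Next stands a reaction energy that comes to 5.0 kcal/mol in electronic energy between the separate, relaxed molecules of the two sides at ωB97M-V/def2-TZVP//B3LYP-D3(BJ)/def2-SVP in the gas phase. The last entry in these notes is a reaction energy that comes to 13.2 kcal/mol in electronic energy between the separate, relaxed molecules of the two sides at ωB97X-D/def2-SVP//B3LYP-D3(BJ)/def2-SVP in the gas phase.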